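In `CC[C@:9]12[N:8]=[N:7][C@H:3]([N:10]=[N:4]1)[C:2](C)=[CH:11]2>>CC[c:9]1[n:8][n:7][cH:3][c:2](C)[cH:11]1.[N:10]#[N:4]`, the bonds that have to be made and broken amount to two breaks: C9-N4 and N10-C3. As drawn, from left to right, this step is a retro-Diels-Alder loss of dinitrogen from the bicyclic adduct of an azine and an alkyne. The reactant `CC[C@:9]12[CH:11]=[C:2](C)[C@H:3]([N:7]=[N:8]1)[N:10]=[N:4]2` has two bridgehead carbons, C9 and C3, joined by three bridges of two atoms each, and each bridge is a double bond: N7-N8, N4-N10 and C11-C2. C9 carries an ethyl group and is bonded to N8, N4 and C11. C3 carries a hydrogen and is bonded to N7, N10 and C2. On the carbon bridge, C2 bears a methyl group and C11 a hydrogen. Both bridgeheads are drawn as stereocentres. C9-N4 and N10-C3 are the links that tie the N4-N10 bridge to the bridgeheads; once they are broken, that bridge leaves as dinitrogen, `[N:10]#[N:4]`, with a triple bond between N4 and N10. The other product, `CC[c:9]1[cH:11][c:2](C)[cH:3][n:7][n:8]1`, is a pyridazine: a new six-membered aromatic ring of C9, N8, N7, C3, C2 and C11. In it, C9 has three neighbours, the ethyl carbon, N8 and C11, and C3 has three, its hydrogen, N7 and C2. The ring bonds C9-N8, C9-C11, C3-N7 and C3-C2, drawn single in the reactant, are aromatic here, as are N7-N8 and C11-C2, drawn double there. The class here is one where one molecule passes through the saddle point; the barriers stand above the reactant at its lowest located minimum, and B3LYP-D3(BJ)/def2-SVP supplied energies, geometries and harmonic frequencies, for an ideal gas at 298.15 K and 1 atm. The Gibbs free energy of activation is the electronic barrier plus the changes in zero-point energy and thermal enthalpy, plus the entropy term, which is minus the temperature times the change in entropy. On this step a correction of -0.8 kcal/mol links the electronic barrier, 1.3 kcal/mol, to the barrier in free energy, 0.5 kcal/mol. 53 steps of the class are counted: their median correction is -0.8 kcal/mol, and four of five run from -1.0 kcal/mol to -0.7 kcal/mol; this step's correction lies inside that range. An estimate for a further step of the class: its electronic barrier with 0.8 kcal/mol taken off, give or take 0.2 kcal/mol; at least four counted steps in five bear that out. Here: 1.3 kcal/mol less 0.8 kcal/mol leaves 0.5 kcal/mol, against 0.5 kcal/mol computed: 0.0 kcal/mol apart, inside the margin.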